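`[H]/N=[C:4](/C)[N:5](C)C.N[N:9]=[CH2:8]`

N5-C8 and C4-N9 have to be made and N5-C4 has to be broken in `[H]/N=[C:4](/C)[N:5](C)C.N[N:9]=[CH2:8]>>[H]/N=[C:4](/C)[N:9](N)[CH2:8][N:5](C)C`. What is called its class here: steps of two public data sets, computed anew, whose bonds form, break and change in order between the same elements and in the same pattern as this one's.

What are the two molecules? The one on the left is an amidine. Its C4 bears a methyl group, an imino group with its hydrogen, and N5, and N5 carries two methyl groups. The one on the right is the hydrazone of formaldehyde. Its C8 is a methylene end, joined by a double bond to N9, and N9 carries an amino group. Both molecules are neutral as drawn, and no ring stands in either of them.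

What changes at the reacting atoms? N5-C4 breaks. N5-C8 forms, and C4-N9 forms. C8-N9 drops to a single bond. The imino group, the methyl groups and the amino group are drawn alike on both sides of the arrow.

What shape do the reacting atoms take on the way? At the saddle point, C4, N5, C8 and N9 form a ring of four atoms.

What comes out? Two molecules give one, `[H]/N=[C:4](/C)[N:9](N)[CH2:8][N:5](C)C`, which holds every atom of both partners and is again neutral as drawn. In it, C4 bears N9 in the place of N5 and keeps its imino and methyl groups. N9 now has three neighbours: C4, C8 and its amino group. C8 is a methylene group that links N9 to N5, and N5 bears C8 and its two methyl groups.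

Barriers from the separated molecules, in electronic energy, in the gas phase, on geometries optimised at B3LYP-D3(BJ)/def2-SVP.

+0.1 kcal/mol: by so much this step's barrier moves from M06-2X/def2-TZVP, 44.7 kcal/mol, to ωB97M-V/def2-TZVP, 44.8 kcal/mol. The 106 steps of its class computed alike show -0.8 kcal/mol in the median for that change, eight of ten between -1.7 kcal/mol and 0.0 kcal/mol: this step lies over the upper end of that span. In eight of ten or more of these steps the class's median, added to the barrier at M06-2X/def2-TZVP, gave the barrier at ωB97M-V/def2-TZVP to within 0.9 kcal/mol: on a next step of the class computed alike allow for that much. This step's own sum, 43.9 kcal/mol, misses its barrier at ωB97M-V/def2-TZVP by 0.9 kcal/mol: within the allowance; that allowance is the span's longer side: a step can lie beyond the nearer end of the span and within the allowance; taken as it is, the barrier at M06-2X/def2-TZVP misses that at ωB97M-V/def2-TZVP by 0.1 kcal/mol; this step is itself among the 106 steps counted.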